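What barrier does the step below have, and what do its changing bonds look like at the transition state?

The drawn structures are `C1(CC[C@@]2(C)[C@@H](CC[C@]3(C(=C)[C@@H]([OH:5])CC[C@H]23)C)C)=CC(O[C@@H]1O)=O.[C:8](=O)(C)[n+:4]1ccn(C)c1.O=C(C(C)C)[O-:9]>>C=C1[C@@]2(C)[C@@H]([C@]([C@H](C)CC2)(CCC2[C@H](OC(=O)C=2)O)C)CC[C@@H]1[O:5][C:8](=O)C.CC(C)C(=O)[OH:9].Cn1c[n:4]cc1`. The change drawn is an acyl transfer from an acyl imidazolium ion to an alcohol, with a carboxylate taking the proton. The substrate carries its hydroxyl group, O5 and H5, on a ring carbon next to the carbon of the exocyclic methylene. The acetyl carbon C8 is bonded to N4 of the methylimidazolium ring, and the isobutyrate bears its negative charge on O9. Between the two sides O5-C8 and H5-O9 form, while C8-N4 and O5-H5 break. On the product side the acetyl group stands on O5, the former H5 stands on O9 of a neutral acid, and N4 belongs to a neutral methylimidazole.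

The forecaster was given the drawings, the bonds that change, the method and what was asked, but no number. The forecaster reasoned that the acetyl imidazolium is a very reactive acyl donor. It reasoned that the carbon-nitrogen bond of that ion is weak and that the leaving group is neutral. The forecaster argued that charge neutralisation should give a strong driving force in the gas phase. The forecaster expected the step to be strongly exothermic, and it reasoned that this should limit the barrier. The forecaster also expected a tightly bound contact ion pair among the reactants. It thought that the loss of this arrangement would push the barrier up.

For the transition state, the forecaster reasoned that oxygen must get close enough for the proton to move. It expected the forming O5-C8 bond to be long beside a finished single bond. The forecaster reasoned that the carboxylate is a strong base in the gas phase and that the developing oxonium-like oxygen is very acidic. It expected the proton to have moved substantially, with O5-H5 clearly stretched.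

The origin of energies and coordinates is the neural network potential OrbMol v2. The potential was built to copy ωB97M-V/def2-TZVPD. The electronic energies were corrected by a small network taught on like steps at the potential's target DFT level. Gas-phase electronic energy is meant, counted from the minimum on the reactant side; at the reactant end the molecules lie together as a single complex.

The calculation arrives at a barrier that comes to 14.2 kcal/mol. The blind forecast of 13.0 kcal/mol for the barrier ended up 1.2 kcal/mol too low. For the whole step there is an energy change of -17.8 kcal/mol from the first minimum to the last, the products lying together as one complex. A single conformer and arrangement of the partners was followed, and a lower one is not ruled out.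

Now the geometry. For the bonds that break, the structures give C8-N4 at 1.46 Å in the path's first minimum and an O5-H5 distance of 0.98 Å at the reactant end of the path. The bonds that form have an O5-C8 length of 1.36 Å at the path's end and an H5-O9 distance of 0.98 Å at the path's product end.

Bond orders are of Wiberg's kind, computed with GFN2-xTB. The bond to the imidazole nitrogen shows C8-N4 at 1.51 Å at the saddle and a C8-N4 bond order of 0.83. The bond to the carboxylate oxygen shows an H5-O9 distance of 1.26 Å at the saddle and an H5-O9 bond order of 0.36. Between the attacking oxygen and the acetyl carbon, the optimised structure has an O5-C8 bond order of 0.36 and an O5-C8 distance of 1.91 Å at the saddle. The forecast of 1.80 Å for O5-C8 came out 0.11 Å too short. The hydroxyl bond of the substrate comes with an O5-H5 bond order of 0.46 and an O5-H5 distance of 1.16 Å in the transition state. The forecast of 1.15 Å for O5-H5 lay 0.01 Å too short. The electronic energies hold no zero-point energy, while a hydrogen moves in this step. At the end of this path the imidazole has left the carbon; a shallow tetrahedral adduct on the way is not ruled out at the reference level.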